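Which groups sit on the reacting atoms? In `COc1cccc([N+:5]([BH3-:9])=[C:2](C)C)c1>>COc1cccc([N:5]([BH2:9])[CH:2](C)C)c1`, C2 on the left carries two methyl groups and a double bond to N5, N5 carries a benzene ring with a methoxy group meta to the nitrogen, and B9 is bonded to N5 and carries three hydrogens, H9 among them.

As drawn, from left to right, this step is a hydride shift from boron to carbon in the Lewis adduct of a borane and an imine.

The step starts from the Lewis adduct of the borane and the imine, and the B-N bond stays; the saddle point and the path are computed here for that adduct alone, in the gas phase.

Where do the formal charges stand? On the left, N5 bears a plus charge and B9 a minus charge. The right side of the drawing has no formal charge on either atom.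

Which bonds change? H9 passes from B9 to C2: the B9-H9 bond breaks and the H9-C2 bond forms. C2-N5 drops to a single bond.

What does the product look like at these atoms? C2 carries the former H9, two methyl groups and N5, which makes an isopropyl group on the nitrogen. B9 carries two hydrogens. N5 has three single bonds as drawn, to the ring, to C2 and to B9.

Barriers are heights above the reactant at its lowest located minimum; the barriers told here are electronic energies, all at B3LYP-D3(BJ)/def2-SVP; the geometries are those optimised in the gas phase, and a solvent model enters by single-point energies on them.

From the gas phase to a conductor-like polarizable continuum model of toluene this step's barrier goes from 25.7 kcal/mol to 27.3 kcal/mol: a change of +1.6 kcal/mol.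

With 108 steps of this class counted, the median of the shifts is +1.4 kcal/mol, and +1.0 kcal/mol to +1.8 kcal/mol is the span of eight in ten; this step, itself counted, lies within that span.

As for a further step of this class, its barrier in the gas phase plus 1.4 kcal/mol stands for the one in the conductor-like model of toluene, plus or minus 0.4 kcal/mol, the span's greatest distance from the median; the margin is as wide as the shift scatters in the class and says nothing of a model's accuracy.

For the step at hand, 25.7 kcal/mol plus 1.4 kcal/mol gives 27.1 kcal/mol; in the conductor-like model of toluene the calculation finds 27.3 kcal/mol; the two lie 0.2 kcal/mol apart, inside the margin; had nothing been added, 1.6 kcal/mol would lie between the two.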